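Start with what is drawn: `CC[C@H:9]1[S:3][CH:6]=[C:4]1C` and `CC(C)O[C@@H:9]1[C:4](C)=[CH:6][S:3]1`. Each is a four-membered ring with one sulfur atom and one double bond. In the labelled drawings the ring runs S3, C6, C4, C9, with the double bond between C6 and C4. C4 carries a methyl group in both molecules. C9 carries a hydrogen and the group that varies: the ethyl group in the first molecule, the isopropoxy group, bound through its oxygen, in the second.

The step as drawn for the ethyl member is `CC[C@H:9]1[S:3][CH:6]=[C:4]1C>>CC/[CH:9]=[C:4](\C)[CH:6]=[S:3]`, and the isopropoxy member opens in the same way. S3-C9 breaks. S3-C6 and C4-C9 each rise to a double bond, and C6-C4 drops to a single bond. The varied group therefore stands on C9, an atom that loses a bond.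

What has to be known? How high is each barrier, what does each transition state look like, and where does each opening end? For the energies, here the level is ωB97M-V/def2-TZVP//B3LYP-D3(BJ)/def2-SVP in the gas phase, energies are told in electronic energy and a barrier is measured from the reactant at its lowest located minimum, save where something else is named. Going from the isopropoxy member to the ethyl member raises the barrier in electronic energy above the reactant at its lowest located minimum at ωB97M-V/def2-TZVP//B3LYP-D3(BJ)/def2-SVP in the gas phase by 14.5 kcal/mol, from 14.4 kcal/mol to 28.9 kcal/mol.

That is a statement about energy, and the structures still have to be examined. The bond to ask about is the breaking one, with the varied group on one of its atoms. How stretched is it in each member? S3-C9 at the transition state of the isopropoxy member, 2.47 Å, and that bond at the transition state of the ethyl member, 2.49 Å, are about the same.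

One length describes one bond. How far has the ring as a whole changed at the saddle point? The measure comes first: the bond orders are of Wiberg's kind, in the IAO basis, at B3LYP-D3(BJ)/def2-SVP. Read by that measure, the transition state is central in both members.

Where does each opening end? The reaction energy in electronic energy between the reactant and the product, each at its lowest located minimum at ωB97M-V/def2-TZVP//B3LYP-D3(BJ)/def2-SVP in the gas phase for the ethyl member, -2.4 kcal/mol, is higher than that for the isopropoxy member, -9.6 kcal/mol.

Last, a sceptic asks what the two barriers look like at the level of the geometries. The barrier in electronic energy above the reactant at its lowest located minimum at B3LYP-D3(BJ)/def2-SVP in the gas phase for the isopropoxy member, 8.8 kcal/mol, is lower than that for the ethyl member, 23.1 kcal/mol.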